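`O=[C:5]=[CH:9]Br.O=[C:3]=[CH:7]Br`

The forecaster thought of a head-to-tail dimerization of two bromoketenes, a formal two-plus-two cycloaddition. Note to self: check the drawing to see what that asks for. Each molecule has a carbonyl carbon joined by double bonds to oxygen and to a carbon that bears bromine and hydrogen. The product is a four-membered ring with its two carbonyl groups diagonal. C9-C3 and C5-C7 are the new bonds, each joining a carbonyl carbon to the bromine-bearing carbon of the other molecule. C9-C5 and C7-C3 each drop to a single bond.

The forecaster reasoned that the central carbonyl carbon should be strongly electrophilic and that the terminal carbon should carry nucleophilic character. It expected a single concerted transition state with uneven bond formation. It reasoned that C7 should attack C5, so that C5-C7 would form ahead. The forecaster pictured charge separation, with negative charge spread onto the oxygen of the attacked molecule and positive charge on the carbonyl carbon of the attacking one. C9-C3 should still be long at the saddle point and should close as the ring collapses. The forecaster argued that the two molecules would play mirror roles, so that the unevenness would be a choice of the saddle point and would owe nothing to substitution. It expected a short leading bond and a long lagging bond. The forecaster pictured a transition state about midway along the path, since one bond should be well along and the other should only be starting. The forecaster judged that a barrier counted from the weakly bound encounter complex should include the cost of organizing two molecules.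

Now the calculation. Partner A is `O=C=CBr`, which bears C5 and C9, and partner B is `O=C=CBr`, which bears C3 and C7. Geometry comes next. The optimised transition state has C9-C3 measuring 1.82 Å at the transition state. The forecast of 2.62 Å for C9-C3 was 0.80 Å too long. The remaining new bond is C5-C7 measuring 3.02 Å. The forecast of 1.88 Å for C5-C7 was 1.14 Å too short. For scale, the ring at the product end of the path carries C9-C3 measuring 1.55 Å at the product end of the path and C5-C7 measuring 1.55 Å.

Then the bonding itself. The charges are IAO charges and the bond orders are of Wiberg's kind, in the IAO basis, at B3LYP-D3(BJ)/def2-SVP. The new bonds appear as C9-C3 with a bond order of 0.55 at the transition state and C5-C7 with a bond order of 0.04. The drawn double bonds stand at C9-C5 with a bond order of 1.32 and C7-C3 with a bond order of 1.54. C9-C3 stands at 59% of its change in bond order, and C5-C7 stands at 4% of its change in bond order. On average the two forming bonds stand at 32% of their change in bond order. The blind forecast that the transition state would be central does not hold: this is an early transition state.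

Charge moves across as well: partner A has given up 0.34 e of charge at the transition state, and partner B has taken up 0.34 e of charge at the transition state. Atom by atom, the carbonyl carbon of partner A goes from a charge of 0.43 e on C5 at the reactant end of the path to a charge of 0.51 e on C5 at the transition state. On the frontier orbitals, the gap from the HOMO of partner A to the LUMO of partner B at B3LYP-D3(BJ)/def2-SVP, 4.2 eV, and the gap from the HOMO of partner B to the LUMO of partner A at B3LYP-D3(BJ)/def2-SVP, 4.2 eV, are about the same.

On to the energetics. Energies are given in free energy (harmonic, 1 M) at ωB97M-V/def2-TZVP//B3LYP-D3(BJ)/def2-SVP in the gas phase, unless something else is named, and a barrier is counted from the complex of the two partners. What does it cost to bring each partner into its shape at the saddle point? The electronic distortion energy of partner B at B3LYP-D3(BJ)/def2-SVP in the gas phase, 25.2 kcal/mol, is larger than that of partner A, 9.3 kcal/mol. Against that stands an electronic interaction energy of -22.8 kcal/mol between the two distorted partners at the transition state at B3LYP-D3(BJ)/def2-SVP in the gas phase. The step as a whole comes out with a -20.9 kcal/mol reaction energy in free energy (harmonic, 1 M) between the minima at the two ends of the path at ωB97M-V/def2-TZVP//B3LYP-D3(BJ)/def2-SVP in the gas phase. For the climb, the calculation gives a barrier in electronic energy above the separated molecules at B3LYP-D3(BJ)/def2-SVP in the gas phase that comes to 11.8 kcal/mol. The figure to carry forward is a barrier in free energy (harmonic, 1 M) above the complex of the two partners at ωB97M-V/def2-TZVP//B3LYP-D3(BJ)/def2-SVP in the gas phase that comes to 24.3 kcal/mol. The blind forecast of 27.0 kcal/mol for the barrier in free energy (harmonic, 1 M) above the complex of the two partners at ωB97M-V/def2-TZVP//B3LYP-D3(BJ)/def2-SVP in the gas phase was 2.7 kcal/mol too high.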